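In `C[CH:9]=[C:1]=O` the carbon C9 carries a methyl group and is doubly bonded to C1, which also holds a doubly bonded oxygen. In `CC(C)(C)OC[CH:4]=[O:8]` the carbon C4 is doubly bonded to O8 and bears a methylene group, which leads through an ether oxygen to a tert-butyl group. The new bonds are C9-C4 and C1-O8, while C9-C1 drops to a single bond and C4-O8 drops to a single bond. The product `C[C@H]1C(=O)O[C@@H]1COC(C)(C)C` has a four-membered ring.

How high should the climb be? The forecaster pictured a twisted approach of the two molecules, with O8 attacking C1 and C9 bonding to C4. It reasoned that this approach would keep the barrier from being prohibitive. It mistakenly expected the ether oxygen to make the aldehyde carbon a bit less electrophilic, when in fact that oxygen's inductive pull makes the carbon more electrophilic. On that mistaken premise, the forecaster thought that a carbonyl with nothing to activate it would still cost a real climb.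

And how far down should the product lie? The forecaster reasoned that two pi bonds would be traded for two sigma bonds, and it expected this exchange to pay well. It thought that the four-membered ring would hand back part of that gain, and that the ring would weaken the ester group. The forecaster concluded that the product would lie clearly below the reactants.

Now the calculation. Barriers are counted from the separated molecules; unless something else is named they are given in electronic energy, in the gas phase, at ωB97M-V/def2-TZVP//B3LYP-D3(BJ)/def2-SVP. The saddle point stands at a barrier in electronic energy above the separated molecules at ωB97M-V/def2-TZVP//B3LYP-D3(BJ)/def2-SVP in the gas phase that comes to 23.5 kcal/mol. On the height of this climb, the blind forecast of 24.0 kcal/mol for the barrier in electronic energy above the separated molecules at ωB97M-V/def2-TZVP//B3LYP-D3(BJ)/def2-SVP in the gas phase was 0.5 kcal/mol too high, which counts as a hit.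

The two sides of the reaction are separated by a reaction energy in electronic energy between the separate, relaxed molecules of the two sides at ωB97M-V/def2-TZVP//B3LYP-D3(BJ)/def2-SVP in the gas phase that comes to -36.7 kcal/mol. The blind forecast of -26.0 kcal/mol for the reaction energy in electronic energy between the separate, relaxed molecules of the two sides at ωB97M-V/def2-TZVP//B3LYP-D3(BJ)/def2-SVP in the gas phase was 10.7 kcal/mol too high.

What becomes of the barrier when the bare electronic energy gives way to other kinds of energy? With zero-point energy included, the calculation arrives at a barrier in electronic energy with zero-point energy above the separated molecules at ωB97M-V/def2-TZVP//B3LYP-D3(BJ)/def2-SVP in the gas phase that comes to 25.1 kcal/mol. Next in line is a barrier in enthalpy above the separated molecules at ωB97M-V/def2-TZVP//B3LYP-D3(BJ)/def2-SVP in the gas phase that comes to 24.4 kcal/mol. The step to free energy brings a barrier in free energy (harmonic, 1 atm) above the separated molecules at ωB97M-V/def2-TZVP//B3LYP-D3(BJ)/def2-SVP in the gas phase that comes to 37.2 kcal/mol. On the geometry's own footing, going from electronic energy to free energy (harmonic, 1 atm) at B3LYP-D3(BJ)/def2-SVP in the gas phase raises the barrier, counted from the separated molecules, by 13.7 kcal/mol.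

The treatment of low modes after Grimme places each vibration's entropy between that of a harmonic oscillator and that of a free rotor, the closer to the rotor the softer the vibration, while zero-point energy and enthalpy stay harmonic. Treated in this way, the saddle point stands at a barrier in free energy (low modes after Grimme, 1 atm) above the separated molecules at ωB97M-V/def2-TZVP//B3LYP-D3(BJ)/def2-SVP in the gas phase that comes to 38.2 kcal/mol. With the standard state changed, the computed values are a barrier in free energy (harmonic, 1 M) above the separated molecules at ωB97M-V/def2-TZVP//B3LYP-D3(BJ)/def2-SVP in the gas phase that comes to 35.3 kcal/mol and a barrier in free energy (low modes after Grimme, 1 M) above the separated molecules at ωB97M-V/def2-TZVP//B3LYP-D3(BJ)/def2-SVP in the gas phase that comes to 36.3 kcal/mol.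

And the level of theory: how does the barrier respond when the structures stay as they are and only the method of the energy changes? With the saddle point and the minima on both sides kept as optimised at B3LYP-D3(BJ)/def2-SVP, the barrier in electronic energy above the separated molecules in the gas phase comes to 18.6 kcal/mol at B3LYP-D3(BJ)/def2-SVP, 18.0 kcal/mol at B3LYP-D3(BJ)/6-31G(d), 18.1 kcal/mol at PBE0-D3(BJ)/def2-TZVP, 24.8 kcal/mol at ωB97X-D/6-311+G(d,p) and 23.5 kcal/mol at ωB97M-V/def2-TZVP. Taking the changes one at a time, in electronic energy in the gas phase, the change from B3LYP-D3(BJ)/def2-SVP to B3LYP-D3(BJ)/6-31G(d)//B3LYP-D3(BJ)/def2-SVP moves the barrier, counted from the separated molecules, by 0.6 kcal/mol, which counts as about the same. Likewise, in electronic energy in the gas phase, the change from B3LYP-D3(BJ)/def2-SVP to PBE0-D3(BJ)/def2-TZVP//B3LYP-D3(BJ)/def2-SVP moves the barrier, counted from the separated molecules, by 0.5 kcal/mol, which counts as about the same. Finally, in electronic energy in the gas phase, the change from B3LYP-D3(BJ)/def2-SVP to ωB97X-D/6-311+G(d,p)//B3LYP-D3(BJ)/def2-SVP raises the barrier, counted from the separated molecules, by 6.2 kcal/mol.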